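Which groups sit on the reacting atoms of `[CH2:1]=[N+:2]=[N-:5].Fc1ccc([C:8]#[CH:7])cc1>>Fc1ccc([C:8]2=[CH:7][N:5]=[N:2][CH2:1]2)cc1`? On the left, C1 is the methylene end of diazomethane: it bears two hydrogens and is double-bonded to N2, the central nitrogen, which has a formal positive charge. N5, the outer nitrogen, has a formal negative charge and is bonded to N2 alone. The second molecule is a terminal alkyne, in which C7 bears one hydrogen and C8 bears a phenyl ring with a fluorine para to the alkyne.

The step drawn here, read from left to right, is a 1,3-dipolar cycloaddition of a diazo compound to an alkyne.

What is the molecule on the right? It is one neutral molecule with a ring of five atoms, three carbons and two nitrogens, running C1, C8, C7, N5, N2 and back to C1. C1 is now a ring methylene group between N2 and C8, and C8 bears the fluorophenyl ring.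

Which bonds are new, and which are gone? Two bonds form: C1-C8 joins the methylene carbon to the alkyne carbon with the aryl group, and N5-C7 joins the outer nitrogen to the alkyne carbon with the hydrogen. No pair of atoms bonded on the left is parted on the right. C1-N2 drops to a single bond. C8-C7, a triple bond in the alkyne, is a double bond in the ring. The formal charges on N2 and N5 are absent from the product.

The two levels differ in how the energy is computed, not in the structures: the geometries are those of B3LYP-D3(BJ)/def2-SVP; by reaction energy is meant the difference between the separate, relaxed molecules of the two sides; the energies are electronic, in the gas phase.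

For this step the calculation gives a reaction energy of -54.9 kcal/mol at B3LYP-D3(BJ)/def2-SVP and of -50.0 kcal/mol at B3LYP-D3(BJ)/def2-TZVP, a shift of +4.9 kcal/mol.

In this class, with 479 steps counted, the median shift is +5.4 kcal/mol, with eight of ten between +4.5 kcal/mol and +7.5 kcal/mol; this step, one of those counted, lies inside that span.

With a further step of this class in hand, add 5.4 kcal/mol to its reaction energy at B3LYP-D3(BJ)/def2-SVP to estimate the one at B3LYP-D3(BJ)/def2-TZVP, with a margin of 2.1 kcal/mol (how far that span reaches from its median); it is the shift's spread that the margin measures: how near either level comes to the true value is another matter.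

For this step the rule yields -54.9 kcal/mol plus 5.4 kcal/mol, that is -49.5 kcal/mol; the value computed at B3LYP-D3(BJ)/def2-TZVP is -50.0 kcal/mol, a gap of 0.5 kcal/mol, inside the margin.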